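`COC(=O)[C@@H:2]([CH3:3])[O:1][C:4](C(F)(F)F)=[O:8]`

Three groups sit on the stereocentre C2 in the reaction `COC(=O)[C@@H:2]([CH3:3])[O:1][C:4](C(F)(F)F)=[O:8]>>COC(=O)[CH:2]=[CH2:3].FC(F)(F)[C:4](=[O:1])[OH:8]`, beside its one hydrogen: a methyl ester group, the methyl carbon C3, and the oxygen O1 of a trifluoroacetate group. The step drawn here, read from left to right, is an ester pyrolysis (syn elimination of an acid from a carboxylic or carbonic ester). The reactant thus carries two ester groups on one carbon, and only the trifluoroacetate group takes part in the change. O1 links C2 to the acyl carbon C4, and C4 carries the trifluoromethyl group and the carbonyl oxygen O8. C3 bears three hydrogens, and H3 is one of them. The reacting atoms therefore lie along one chain, C3, C2, O1, C4, O8, with H3 attached at the C3 end and O8 at the other end. The methyl ester group on C2 and the trifluoromethyl group on C4 carry no labels, and their bonds stand alike on both sides of the reaction as drawn. Two bonds break: H3-C3 breaks and C2-O1 breaks. One bond forms: H3-O8 is the new bond, which places the hydrogen on the carbonyl oxygen of the acyl group. C3-C2 rises to a double bond. O1-C4 rises to a double bond, and C4-O8 drops to a single bond. The two oxygens on C4 thereby exchange roles: O1 is now the carbonyl oxygen and O8 the hydroxyl oxygen of trifluoroacetic acid. The other product is methyl acrylate, in which C3 is a methylene end and C2 bears its hydrogen and the ester group. At the saddle point the reacting atoms C3, H3, O8, C4, O1 and C2 form a ring of six atoms, and the carbonyl group of the methyl ester is s-cis to the forming C3-C2 double bond. On geometries from B3LYP-D3(BJ)/def2-SVP throughout: electronic energies in the gas phase, with barriers from the reactant at its lowest located minimum. The barrier of this step: 45.4 kcal/mol at B3LYP-D3(BJ)/def2-SVP; 51.1 kcal/mol at ωB97M-V/def2-TZVP; the move, +5.7 kcal/mol. The 151 steps of its class computed alike show +4.6 kcal/mol in the median for that change, eight of ten between +3.5 kcal/mol and +6.4 kcal/mol: this step lies inside that span. A next step of this class computed alike: its barrier at B3LYP-D3(BJ)/def2-SVP plus the class's median, give or take 1.8 kcal/mol, is what to expect at ωB97M-V/def2-TZVP: it held in eight of ten or more of these steps. On this step itself 45.4 kcal/mol with the median added gives 50.0 kcal/mol, 1.1 kcal/mol from the 51.1 kcal/mol at ωB97M-V/def2-TZVP: within that allowance; with nothing added the two barriers lie 5.7 kcal/mol apart; this step is one of the 151 steps counted.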